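Start with what sits on the reacting atoms in `CC(=O)[N-:5][N+:6](C)=[CH2:2].C[C:4]#[CH:8]>>CC(=O)[N:5]1[N:6](C)[CH2:2][CH:8]=[C:4]1C`. N5 carries an acetyl group and the formal negative charge. Its neighbour N6 carries a methyl group and the formal positive charge, and N6 is double-bonded to C2, a methylene end with two hydrogens and nothing else on it. This molecule is neutral overall, a chain of three atoms, N5, N6 and C2, with its charges separated. The partner is propyne: C4 is the internal alkyne carbon and bears a methyl group, while C8 is the terminal alkyne carbon and bears one hydrogen. Now the changes. C2 joins the terminal carbon in a new bond, C2-C8, and N5 joins the methyl-bearing carbon in a new bond, N5-C4. In the same step C2-N6 drops to a single bond and C8-C4 drops to a double bond. New in the product is a five-membered ring with no formal charges on it: C2 is now a ring methylene, and the ring's one carbon-carbon double bond carries the methyl group at C4, which now also bears N5.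

Of this reaction's class 42 reactions are computed by us and summarised on a card (the numbers of one class's reactions, counted together); each is, as drawn, a 1,3-dipolar cycloaddition of an azomethine imine to an alkyne; they all pair an azomethine imine with a terminal alkyne; the card takes, of each reaction, the path that bonds the substituted carbon of the alkyne to the nitrogen end of the dipole. The setting: electronic energy, ωB97M-V/def2-TZVP//B3LYP-D3(BJ)/def2-SVP, the gas phase; a barrier is measured from the separated molecules. Eight of ten barriers of the card lie between 4.4 kcal/mol and 13.3 kcal/mol; the median is 9.9 kcal/mol. With each member left out in turn, the median of the others misses its barrier by 2.7 kcal/mol on the mean and comes within two kcal/mol for 43% of them. For this reaction, left out of the count, the card says 9.9 kcal/mol. Computed for this reaction itself, the barrier is 14.0 kcal/mol. Held against the range that eight in ten of the card's barriers fill, this barrier lies over its upper end. At 4.1 kcal/mol too low, the estimate's miss is larger than the card's mean error of 2.7 kcal/mol. At the saddle point, C2-C8: between 2.05 Å and 2.28 Å in eight of ten of the card's reactions, 2.15 Å by the card's estimate, 2.15 Å in the calculation; N5-C4: between 2.39 Å and 2.62 Å in eight of ten of the card's reactions, 2.50 Å by the card's estimate, 2.45 Å in the calculation.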